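`Fc1ccccc1[C:9]1=[C:3](Cl)[C:10](=[O:6])[C:1](=[O:8])[O:2]1`

A: Read the ring as drawn. It has five atoms: O2, C1, C10, C3 and C9. C9 carries the fluorophenyl group and C3 carries the chlorine. The neighbours C1 and C10 are carbonyl carbons bearing O8 and O6, and O2 joins C1 to C9.

B: And the step as drawn?

A: This one: `Fc1ccccc1[C:9]1=[C:3](Cl)[C:10](=[O:6])[C:1](=[O:8])[O:2]1>>[O+:8]#[C-:1].Fc1ccccc1[C:9](=[O:2])[C:3](Cl)=[C:10]=[O:6]`

B: What kind of step is that?

A: As drawn, from left to right, this step is a loss of carbon monoxide from a furan-2,3-dione to an alpha-oxoketene.

B: Which bonds change?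

A: Two bonds break, O2-C1 and C1-C10, and C1 leaves with O8 as carbon monoxide. O2-C9 rises to a double bond, C10-C3 rises to a double bond, C1-O8 rises to a triple bond, and C3-C9 drops to a single bond.

B: Then three questions are open. How high is the barrier, what is the reaction energy, and how far do these numbers differ from level to level?

A: The saddle point and the minima on both sides were optimised at B3LYP-D3(BJ)/def2-SVP, and every other level here is a single point on those geometries. The level is B3LYP-D3(BJ)/def2-SVP in the gas phase and the energies are given in electronic energy, unless something else is named; a barrier is counted from the reactant at its lowest located minimum. The calculation gives a 32.6 kcal/mol barrier in electronic energy above the reactant at its lowest located minimum at B3LYP-D3(BJ)/def2-SVP in the gas phase, along with a reaction energy of 26.3 kcal/mol in electronic energy between the separate, relaxed molecules of the two sides at B3LYP-D3(BJ)/def2-SVP in the gas phase.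

B: Keep the functional and change the basis set. What does B3LYP-D3(BJ)/def2-TZVP give for the two numbers?

A: The step has a 29.0 kcal/mol barrier in electronic energy above the reactant at its lowest located minimum at B3LYP-D3(BJ)/def2-TZVP//B3LYP-D3(BJ)/def2-SVP in the gas phase, along with a reaction energy of 19.3 kcal/mol in electronic energy between the separate, relaxed molecules of the two sides at B3LYP-D3(BJ)/def2-TZVP//B3LYP-D3(BJ)/def2-SVP in the gas phase. In electronic energy in the gas phase, the change from B3LYP-D3(BJ)/def2-SVP to B3LYP-D3(BJ)/def2-TZVP//B3LYP-D3(BJ)/def2-SVP lowers the barrier, counted from the reactant at its lowest located minimum, by 3.6 kcal/mol.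

B: What are the two numbers at ωB97X-D/6-311+G(d,p)?

A: This step shows a 32.6 kcal/mol barrier in electronic energy above the reactant at its lowest located minimum at ωB97X-D/6-311+G(d,p)//B3LYP-D3(BJ)/def2-SVP in the gas phase, paired with a reaction energy of 19.9 kcal/mol in electronic energy between the separate, relaxed molecules of the two sides at ωB97X-D/6-311+G(d,p)//B3LYP-D3(BJ)/def2-SVP in the gas phase. In electronic energy in the gas phase, the change from B3LYP-D3(BJ)/def2-SVP to ωB97X-D/6-311+G(d,p)//B3LYP-D3(BJ)/def2-SVP moves the barrier, counted from the reactant at its lowest located minimum, by 0.0 kcal/mol, which counts as about the same.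

B: And with the other basis set, ωB97X-D/def2-TZVP?

A: There the step has a 33.6 kcal/mol barrier in electronic energy above the reactant at its lowest located minimum at ωB97X-D/def2-TZVP//B3LYP-D3(BJ)/def2-SVP in the gas phase, paired with a reaction energy of 20.6 kcal/mol in electronic energy between the separate, relaxed molecules of the two sides at ωB97X-D/def2-TZVP//B3LYP-D3(BJ)/def2-SVP in the gas phase. In electronic energy in the gas phase, the change from B3LYP-D3(BJ)/def2-SVP to ωB97X-D/def2-TZVP//B3LYP-D3(BJ)/def2-SVP raises the barrier, counted from the reactant at its lowest located minimum, by 1.1 kcal/mol.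

B: What about ωB97M-V/def2-TZVP?

A: For the loss of carbon monoxide it yields a 31.2 kcal/mol barrier in electronic energy above the reactant at its lowest located minimum at ωB97M-V/def2-TZVP//B3LYP-D3(BJ)/def2-SVP in the gas phase, along with a reaction energy of 18.5 kcal/mol in electronic energy between the separate, relaxed molecules of the two sides at ωB97M-V/def2-TZVP//B3LYP-D3(BJ)/def2-SVP in the gas phase. In electronic energy in the gas phase, the change from B3LYP-D3(BJ)/def2-SVP to ωB97M-V/def2-TZVP//B3LYP-D3(BJ)/def2-SVP lowers the barrier, counted from the reactant at its lowest located minimum, by 1.4 kcal/mol.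

B: And M06-2X/6-311+G(d,p), the one that remains?

A: It yields a 31.4 kcal/mol barrier in electronic energy above the reactant at its lowest located minimum at M06-2X/6-311+G(d,p)//B3LYP-D3(BJ)/def2-SVP in the gas phase, along with a reaction energy of 17.8 kcal/mol in electronic energy between the separate, relaxed molecules of the two sides at M06-2X/6-311+G(d,p)//B3LYP-D3(BJ)/def2-SVP in the gas phase. In electronic energy in the gas phase, the change from B3LYP-D3(BJ)/def2-SVP to M06-2X/6-311+G(d,p)//B3LYP-D3(BJ)/def2-SVP lowers the barrier, counted from the reactant at its lowest located minimum, by 1.1 kcal/mol.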